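Could you take me through this step, where a ring gives up its sulfur, and tell me what the calculation says about it?

Take the left side of `C[C:9]1=[CH:8][CH:5]=[C:1](C=O)[CH2:10][S:4](=O)(=O)[CH2:6]1>>C[C:9](/[CH:8]=[CH:5]\[C:1](C=O)=[CH2:10])=[CH2:6].O=[S:4]=O`: S4 carries two oxygens and stands between two methylene carbons, C10 and C6. C10 is bonded to C1, which bears the formyl group, and C6 is bonded to C9, which bears a methyl group.

The step drawn here, read from left to right, is a cheletropic loss of sulfur dioxide from a 2,7-dihydrothiepine 1,1-dioxide to a hexa-1,3,5-triene whose middle double bond is cis along the chain.

The reactant is a seven-membered ring of six carbons and one sulfur. Inside it, C1-C5 and C8-C9 are drawn double, and C5-C8 joins them as a single bond. On the right stand two molecules: an open chain of six carbons in the order C6, C9, C8, C5, C1, C10, and sulfur dioxide, which is S4 with its two oxygens. Gone on the product side are C10-S4 and C6-S4, the two bonds that held the sulfur in the ring. No new bond joins atoms that were apart in the reactant. Among the carbons, C10-C1, C5-C8 and C9-C6 each rises to a double bond, while C1-C5 and C8-C9 each drops to a single bond.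

The energies are electronic, in the gas phase; both levels are run on one set of geometries, from B3LYP-D3(BJ)/def2-SVP; a reaction energy is the difference between the separate, relaxed molecules of the two sides.

At B3LYP/def2-SVP this step's reaction energy is 13.1 kcal/mol; at B3LYP-D3(BJ)/def2-SVP it is 21.9 kcal/mol: a shift of +8.8 kcal/mol.

Among the 137 steps counted for this class, shifts run from +8.4 kcal/mol to +9.9 kcal/mol in eight cases of ten, with a median of +8.9 kcal/mol; this step, one of those counted, lies inside that span.

On a further step of the class, the class's rule gives that step's reaction energy at B3LYP-D3(BJ)/def2-SVP as the one at B3LYP/def2-SVP plus 8.9 kcal/mol, allowing 1.0 kcal/mol (how far that span reaches from its median); what the margin covers is the shift's spread among the counted steps, not the error of either level.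

On this step: 13.1 kcal/mol plus 8.9 kcal/mol gives 22.0 kcal/mol; the value computed at B3LYP-D3(BJ)/def2-SVP is 21.9 kcal/mol; the two values lie 0.1 kcal/mol apart, inside the margin.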